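`O=S1(CCN(CC1)C(N1CCCC[C@H]1C(N(c1onc([c:3]1)C(C)C)C[CH:6]=[CH2:7])=O)=O)=O`

The reacting carbon C3 sits in an isoxazole ring, between the ring carbon that bears the isopropyl group and the ring carbon that bears an amide nitrogen, and that nitrogen also carries the allyl group whose alkene carbons are C6 and C7: `O=S1(CCN(CC1)C(N1CCCC[C@H]1C(N(c1onc([c:3]1)C(C)C)C[CH:6]=[CH2:7])=O)=O)=O>>C(C)(c1noc2N(C[C@@H:6]([c:3]12)[CH2:7])C([C@H]1N(C(N2CCS(CC2)(=O)=O)=O)CCCC1)=O)C`. C6 is the internal alkene carbon, joined to the methylene on nitrogen, and C7 is the terminal one. The acyl group on the same nitrogen carries the piperidine ring and the sulfone ring. The reaction is a five-membered ring closure by an aryl radical on an allyl group. C6-C3 forms, and C7-C6 falls to a single bond, with the radical drawn at C7 in the product.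

The forecaster reasoned that the radical at C3 was highly reactive. It reasoned that trading the weak alkene bond and this unstable radical for a carbon-carbon bond would be strongly exothermic, so the transition state should be early. The forecaster thought that building a five-membered ring onto the isoxazole would make reaching the alkene costlier than in a benzo-fused case. It argued that the external angles of the isoxazole would turn the radical orbital away from the tether. It assumed an added free-energy penalty for freezing the allyl rotors. The forecaster concluded that these costs would raise the barrier. The forming bond should remain long in an early transition state, though the short tether should compress it slightly.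

How long are the two bonds at the transition state? The C7-C6 bond of the reactant shows C7-C6 at 1.32 Å at the start of the path. The transition state has C6-C3 measuring 2.25 Å at the saddle point and a C7-C6 distance of 1.35 Å in the transition structure. The forecast of 2.25 Å for C6-C3 proved right to the printed digit. The product has C6-C3 of length 1.51 Å at the end of the path and a C7-C6 distance of 1.48 Å at the product end of the path.

How high is the climb? The measure is gas-phase free energy (Grimme's treatment of low modes, 298 K, 1 atm), from the starting minimum. Behind the energies and structures stands a neural network potential, OrbMol v2. The closure has a barrier of 3.6 kcal/mol. The blind guess of 8.5 kcal/mol for the barrier ended up 4.9 kcal/mol too high. For the whole step, the calculation gives a -31.2 kcal/mol reaction energy from the first minimum to the last. One initial conformer underlies the barrier. The potential was built to copy ωB97M-V/def2-TZVPD.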